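In the reaction `CS(=O)(=O)[C:1]([CH:3]=[CH2:2])=[CH2:4].O=C[C:6](F)=[CH2:7]>>CS(=O)(=O)[C:1]1=[CH:3][CH2:2][CH2:7][C@@:6](F)(C=O)[CH2:4]1`, a methylsulfonyl group sits on C1, and C1 is bonded directly to the methylene end C4. C3 links C1 to the other methylene end, C2. On the second molecule, C6 carries a fluorine atom and a formyl group, while its neighbour C7 is an unsubstituted methylene end. C4 lies one bond from the sulfonyl-bearing carbon and C2 two bonds from it, while C6 bears both of its substituents itself. Two bonds must form, C2-C7 and C4-C6, and the drawn product holds a ring of six atoms containing them. C1-C4, C2-C3 and C7-C6 each drop to a single bond, and C3-C1 rises to a double bond, the one that carries the sulfonyl group in the product.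

The step drawn here, read from left to right, is a Diels-Alder reaction. The transition state in the calculation is endo, with the formyl group as the reference, and s-cis. How high is the climb to this saddle point? From where is that climb counted, and how much does the figure depend on the starting point? What becomes of it when the geometries stay fixed and the energy evaluation changes?

For all that comes next, the level is ωB97M-V/def2-TZVP//B3LYP-D3(BJ)/def2-SVP in the gas phase, the energies are given in electronic energy and a barrier is counted from the separated molecules, unless something else is named. The calculation assigns this saddle point a barrier of 14.3 kcal/mol at ωB97M-V/def2-TZVP//B3LYP-D3(BJ)/def2-SVP in the gas phase, in electronic energy, above the separated molecules.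

The two partners also form a complex, the minimum at the reactant end of the path, and a count can begin there instead. The same saddle point carries a barrier of 18.8 kcal/mol at ωB97M-V/def2-TZVP//B3LYP-D3(BJ)/def2-SVP in the gas phase, in electronic energy, above the complex of the two partners. How far apart do the two zeros lie at the level used for the geometries? Counted from the complex of the two partners the barrier in electronic energy at B3LYP-D3(BJ)/def2-SVP in the gas phase is 6.8 kcal/mol higher than counted from the separated molecules. Keep basis-set superposition in mind: with a double-zeta basis, partners that sit close use each other's basis functions, so the complex and the saddle point both come out a few kcal/mol too low relative to the separated molecules.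

Now the second question: what happens to the number when the saddle point and the minima stay where they are and only the energy evaluation changes? Side by side, the barrier in electronic energy above the separated molecules in the gas phase, always with the saddle point and the minima on both sides as optimised at B3LYP-D3(BJ)/def2-SVP, comes to 6.0 kcal/mol at B3LYP-D3(BJ)/def2-SVP, 9.7 kcal/mol at B3LYP-D3(BJ)/def2-TZVP, 7.2 kcal/mol at PBE0-D3(BJ)/def2-TZVP, 12.6 kcal/mol at ωB97X-D/6-311+G(d,p) and 14.3 kcal/mol at ωB97M-V/def2-TZVP. Taking each level in turn against the one used for the geometries, set against B3LYP-D3(BJ)/def2-SVP, B3LYP-D3(BJ)/def2-TZVP//B3LYP-D3(BJ)/def2-SVP raises the barrier, counted from the separated molecules, by 3.7 kcal/mol; both barriers are in electronic energy in the gas phase. Likewise, set against B3LYP-D3(BJ)/def2-SVP, PBE0-D3(BJ)/def2-TZVP//B3LYP-D3(BJ)/def2-SVP raises the barrier, counted from the separated molecules, by 1.2 kcal/mol; both barriers are in electronic energy in the gas phase. In the same comparison, set against B3LYP-D3(BJ)/def2-SVP, ωB97X-D/6-311+G(d,p)//B3LYP-D3(BJ)/def2-SVP raises the barrier, counted from the separated molecules, by 6.6 kcal/mol; both barriers are in electronic energy in the gas phase.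

What remains is the far end of the path, where the ring of `CS(=O)(=O)C1=CCC[C@@](F)(C=O)C1` stands closed. The path ends with a reaction energy of -44.5 kcal/mol at ωB97M-V/def2-TZVP//B3LYP-D3(BJ)/def2-SVP in the gas phase, in electronic energy, between the minima at the two ends of the path. The same path has a reaction energy of -39.6 kcal/mol at B3LYP-D3(BJ)/def2-SVP in the gas phase, in electronic energy, between the minima at the two ends of the path.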